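Bonds to make and break, with the labels as drawn: `Br[C:6]#[N+:7][O-:9].COC(=O)[C:5](C(F)(F)F)=[O:2]>>COC(=O)[C@:5]1(C(F)(F)F)[O:9][N:7]=[C:6](Br)[O:2]1`. As drawn, from left to right, this step is a 1,3-dipolar cycloaddition of a nitrile oxide to a carbonyl group. Two bonds form, C6-O2 and O9-C5, and each joins one molecule to the other. C6-N7 drops from a triple to a double bond, and O2-C5 drops to a single bond. The nitrile oxide is `Br[C:6]#[N+:7][O-:9]`: C6 carries the bromine and is triple-bonded to N7, N7 has the formal plus charge, and O9, bonded to N7, has the formal minus charge. Its partner is `COC(=O)[C:5](C(F)(F)F)=[O:2]`: O2 is double-bonded to C5, and C5 carries a trifluoromethyl group and a methyl ester group. The product is `COC(=O)[C@:5]1(C(F)(F)F)[O:9][N:7]=[C:6](Br)[O:2]1`, a five-membered ring of C5, O9, N7, C6 and O2 with no formal charges. In it C5 has four different substituents: O2, O9, the trifluoromethyl group and the ester group. The drawing gives one configuration at that centre. Every barrier is taken from the separated molecules; barriers are told in electronic energy, at B3LYP-D3(BJ)/def2-SVP; a solvent model enters by single points alone, on the geometries optimised in the gas phase. This step's barrier stands at 2.5 kcal/mol in the gas phase and at 3.7 kcal/mol in a conductor-like polarizable continuum model of toluene; the shift with the change of medium is +1.2 kcal/mol. With 72 steps of this class counted, eight of ten shifts lie from +1.2 kcal/mol to +1.9 kcal/mol, around a median of +1.5 kcal/mol; this step belongs to those counted and lies at the lower edge of that span. Should a further step of the class come up, add 1.5 kcal/mol to its barrier in the gas phase to estimate the one in the conductor-like model of toluene, plus or minus 0.4 kcal/mol (so far does the span reach from its median); the margin speaks of the shift alone and leaves open whether the continuum model is right. This step's barrier by the rule is 2.5 kcal/mol plus 1.5 kcal/mol, which is 4.0 kcal/mol, while the conductor-like model of toluene gives 3.7 kcal/mol, so that 0.3 kcal/mol lies between the two, inside the margin; with nothing added the gap would be 1.2 kcal/mol.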